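`Cc1ccc([CH2:3][CH2:1][Se@@:6](C)=[O:5])cc1`

One bond has to be made, H3-O5, and two have to be broken, H3-C3 and C1-Se6, in this reaction: `Cc1ccc([CH2:3][CH2:1][Se@@:6](C)=[O:5])cc1>>Cc1ccc([CH:3]=[CH2:1])cc1.C[Se:6][OH:5]`. The step drawn here, read from left to right, is a selenoxide syn elimination. The reactant `Cc1ccc([CH2:3][CH2:1][Se@@:6](C)=[O:5])cc1` is a benzene ring with two groups para to each other: a methyl group and a two-carbon chain. In that chain C3 is the methylene carbon on the ring, and H3 is one of its two hydrogens. C1 is the outer methylene carbon, joined to C3 and to Se6. Se6 carries a methyl group as well as O5, and the selenium-oxygen link is drawn double here. The reactant is drawn with a defined configuration at Se6. On the product side, C3-C1 rises to a double bond, which gives the vinyl group of para-methylstyrene, `[CH2:1]=[CH:3]c1ccc(C)cc1`. The second product, `C[Se:6][OH:5]`, holds the methyl group on Se6, with a single link from Se6 to O5, and the former H3 now sits on O5.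

Every structure stays as optimised in the gas phase; a solvent model changes the energy alone; every barrier here is an electronic energy at B3LYP-D3(BJ)/def2-SVP; every barrier is taken from the reactant at its lowest located minimum. From a conductor-like polarizable continuum model of acetonitrile to the SMD (solvation model based on density) continuum model of acetonitrile this step's barrier goes from 20.3 kcal/mol to 19.5 kcal/mol; that makes a shift of -0.8 kcal/mol. Across the 148 steps counted in this class, the shifts centre on a median of -0.4 kcal/mol, with eight of ten inside -0.7 kcal/mol to -0.1 kcal/mol; this step is one of the counted; it lies below that span. For a further step that belongs to this class, take 0.4 kcal/mol off the value in the conductor-like model of acetonitrile, and the result estimates that step's barrier in the SMD model of acetonitrile; that estimate has a margin of 0.3 kcal/mol, the span's greatest distance from the median; what the margin covers is the shift's spread among the counted steps, not a model's error; more than half of the median shift is margin here (0.3 kcal/mol of 0.4 kcal/mol): the direction carries to a further step, the size much less so. Carried out on this step, the rule gives 20.3 kcal/mol less 0.4 kcal/mol, that is 19.9 kcal/mol; the calculation in the SMD model of acetonitrile gives 19.5 kcal/mol, and that leaves 0.4 kcal/mol, outside the margin; with nothing taken off the gap would be 0.8 kcal/mol.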